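In `N#Cc1cccc(N2[CH2:8][CH:9]=[CH:2][CH2:4]2)c1>>N#Cc1cccc(-n2[cH:8][cH:9][cH:2][cH:4]2)c1.[H][H]`, the bond H8-H4 forms, while H8-C8 and C4-H4 break. C8 and C4 are the two ring carbons bonded to nitrogen, and each gives up one hydrogen. The drawing also rearranges the ring between them: C8-C9 and C2-C4 gain double-bond character, and C9-C2 drops to a single bond. The benzene ring on nitrogen, with its cyano group, keeps its bonds as drawn. As drawn, from left to right, this step is a loss of dihydrogen from a five-membered ring (a 1,4-elimination across the ring).

How high is the saddle point between these two ends? How far does that height move with the kind of energy, with the level and with the medium? Unless something else is named, barriers are counted from the reactant at its lowest located minimum and given in electronic energy, in the gas phase, at ωB97M-V/def2-TZVP//B3LYP-D3(BJ)/def2-SVP. On this footing the calculation gives the step a barrier that comes to 56.6 kcal/mol in electronic energy above the reactant at its lowest located minimum at ωB97M-V/def2-TZVP//B3LYP-D3(BJ)/def2-SVP in the gas phase.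

Zero-point energy is the next term, and with it the step has a barrier that comes to 51.7 kcal/mol in electronic energy with zero-point energy above the reactant at its lowest located minimum at ωB97M-V/def2-TZVP//B3LYP-D3(BJ)/def2-SVP in the gas phase. Enthalpy comes next, as a barrier that comes to 51.2 kcal/mol in enthalpy above the reactant at its lowest located minimum at ωB97M-V/def2-TZVP//B3LYP-D3(BJ)/def2-SVP in the gas phase. The free energy of activation is the difference in Gibbs free energy between the transition state and the reactant. The harmonic treatment of the modes yields a barrier that comes to 52.0 kcal/mol in free energy (harmonic, 1 atm) above the reactant at its lowest located minimum at ωB97M-V/def2-TZVP//B3LYP-D3(BJ)/def2-SVP in the gas phase. The low modes then receive their own treatment, and the step shows a barrier that comes to 52.0 kcal/mol in free energy (low modes after Grimme, 1 atm) above the reactant at its lowest located minimum at ωB97M-V/def2-TZVP//B3LYP-D3(BJ)/def2-SVP in the gas phase. A change of standard state comes last among the kinds of energy. For harmonic modes it leads to a barrier that comes to 52.0 kcal/mol in free energy (harmonic, 1 M) above the reactant at its lowest located minimum at ωB97M-V/def2-TZVP//B3LYP-D3(BJ)/def2-SVP in the gas phase. With the treated low modes, it leads to a barrier that comes to 52.0 kcal/mol in free energy (low modes after Grimme, 1 M) above the reactant at its lowest located minimum at ωB97M-V/def2-TZVP//B3LYP-D3(BJ)/def2-SVP in the gas phase.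

The question now turns to the electronic energy itself, and to what other levels give on unchanged geometries. Keeping the structures of the saddle point and of the minima on both sides as B3LYP-D3(BJ)/def2-SVP gave them, the barrier in electronic energy above the reactant at its lowest located minimum in the gas phase is 55.6 kcal/mol at B3LYP-D3(BJ)/def2-SVP, 58.1 kcal/mol at M06-2X/def2-TZVP, 55.3 kcal/mol at PBE0-D3(BJ)/def2-SVP, 59.2 kcal/mol at ωB97X-D/def2-SVP and 56.6 kcal/mol at ωB97M-V/def2-TZVP. Each of these can be paired with the level of the geometry. In one pairing, in electronic energy in the gas phase, the change from B3LYP-D3(BJ)/def2-SVP to M06-2X/def2-TZVP//B3LYP-D3(BJ)/def2-SVP raises the barrier, counted from the reactant at its lowest located minimum, by 2.5 kcal/mol. In another, in electronic energy in the gas phase, the change from B3LYP-D3(BJ)/def2-SVP to ωB97X-D/def2-SVP//B3LYP-D3(BJ)/def2-SVP raises the barrier, counted from the reactant at its lowest located minimum, by 3.6 kcal/mol. In the remaining pairing, in electronic energy in the gas phase, the change from B3LYP-D3(BJ)/def2-SVP to PBE0-D3(BJ)/def2-SVP//B3LYP-D3(BJ)/def2-SVP moves the barrier, counted from the reactant at its lowest located minimum, by 0.3 kcal/mol: the two values count as about the same.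

The medium is the final variable, with two continuum models for each of two solvents. Going from the gas phase to a conductor-like polarizable continuum model of acetonitrile at B3LYP-D3(BJ)/def2-SVP, in electronic energy, moves the barrier, counted from the reactant at its lowest located minimum, by 0.4 kcal/mol: the two values count as about the same. Next, going from the gas phase to the SMD (solvation model based on density) continuum model of acetonitrile at B3LYP-D3(BJ)/def2-SVP, in electronic energy, moves the barrier, counted from the reactant at its lowest located minimum, by 0.2 kcal/mol: the two values count as about the same. For the other solvent, going from the gas phase to a conductor-like polarizable continuum model of toluene at B3LYP-D3(BJ)/def2-SVP, in electronic energy, moves the barrier, counted from the reactant at its lowest located minimum, by 0.2 kcal/mol: the two values count as about the same. Finally, going from the gas phase to the SMD (solvation model based on density) continuum model of toluene at B3LYP-D3(BJ)/def2-SVP, in electronic energy, moves the barrier, counted from the reactant at its lowest located minimum, by 0.3 kcal/mol: the two values count as about the same.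

The step ends with a reaction energy of 11.2 kcal/mol in electronic energy between the minima at the two ends of the path at B3LYP-D3(BJ)/def2-SVP in the gas phase. The path also has a reaction energy of 11.4 kcal/mol in electronic energy between the minima at the two ends of the path at ωB97M-V/def2-TZVP//B3LYP-D3(BJ)/def2-SVP in the gas phase.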